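Which groups sit on the reacting atoms, and what becomes of them? The step as drawn is `C[S@:2](=[O:1])[CH2:6][CH2:4]c1ccc(OC(F)(F)F)cc1>>C[S:2][OH:1].FC(F)(F)Oc1ccc([CH:4]=[CH2:6])cc1`.

As drawn, from left to right, this step is a sulfoxide syn elimination.

What does the sulfur carry? In the reactant `C[S@:2](=[O:1])[CH2:6][CH2:4]c1ccc(OC(F)(F)F)cc1`, S2 bears a methyl group, the oxygen O1 and the methylene carbon C6. A configuration is drawn at S2, and the sulfur is a stereocentre.

What lies next to the sulfur? C6 is bonded to S2 and to C4 and carries two hydrogens. C4 is a methylene carbon too: it bears H4, a second hydrogen and an aromatic ring.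

What does that ring carry? It is a six-membered benzene ring with two substituents in para positions. One is the two-carbon chain that ends at S2. The other is a trifluoromethoxy group, joined to the ring through its oxygen, with three fluorines on its carbon. This group stands on no reacting atom.

Which bonds change? The reacting atoms are O1, S2, C6, C4 and H4. H4-O1 forms. H4-C4 breaks, and C6-S2 breaks. C4-C6 rises to a double bond, and O1-S2 drops to a single bond.

What comes out? The one molecule splits into two. The sulfur product is `C[S:2][OH:1]`, in which O1 now bears the former H4 and S2 keeps the methyl group and O1. The other product is `[CH2:6]=[CH:4]c1ccc(OC(F)(F)F)cc1`, an alkene whose new double bond joins C4, now bearing the ring and one hydrogen, to the terminal carbon C6.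

Counted from the reactant at its lowest located minimum: electronic energies, gas phase, geometries from B3LYP-D3(BJ)/def2-SVP throughout.

The barrier of this step: 23.7 kcal/mol at B3LYP-D3(BJ)/def2-SVP; 34.8 kcal/mol at ωB97M-V/def2-TZVP; the move, +11.1 kcal/mol. The 35 steps of its class computed alike show +12.0 kcal/mol in the median for that change, eight of ten between +10.6 kcal/mol and +13.9 kcal/mol: this step lies inside that span. What to allow for on a next step of this class computed alike: 1.9 kcal/mol around the barrier at B3LYP-D3(BJ)/def2-SVP with the class's median added, as in eight of ten or more of these steps. This step's own sum, 35.7 kcal/mol, misses its barrier at ωB97M-V/def2-TZVP by 0.9 kcal/mol: within the allowance; with nothing added the two barriers lie 11.1 kcal/mol apart; this step is itself among the 35 steps counted.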